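What sits on or next to the reacting atoms? The step as drawn is `[c:5]1c(OC[CH:8]=[CH2:7])nc(n(c1)[C@H]1O[C@H](C(F)(F)C1)CO)=O>>c1(=O)n(c[c:5]2c(n1)OC[C@@H:8]2[CH2:7])[C@@H]1CC(F)([C@H](CO)O1)F`. C5 is a ring carbon that carries no hydrogen. On one side, its ring neighbour bears an ether oxygen, and that oxygen runs through a methylene group to the alkene carbon C8. C7 is the terminal carbon of the same alkene. The sugar with its two fluorines sits on the ring nitrogen, beyond the ring carbon on the other side of C5.

As drawn, the step is a five-membered ring closure by an aryl radical onto an allyl group. One bond has to form, C8-C5, and C7-C8 drops to a single bond.

What has to be known before trusting any estimate? The forecaster reasoned that the radical at C5 should be very reactive and that trading an alkene pi bond for a strong carbon-carbon bond should be strongly exothermic. It expected an early transition state with a long forming bond, slightly compressed by the ring constraint. The forecaster argued that the electron-poor ring would make the radical somewhat electrophilic, which would suit attack on an unactivated alkene. The forecaster thought that the short tether should hold the alkene close to the radical orbital. The forecaster judged that lost rotational freedom would add to the electronic barrier in the free energy.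

How long is the forming bond, then? The computation gives C8-C5 of length 2.33 Å at the saddle. For scale, the finished bond appears as C8-C5 at 1.51 Å at the path's end. The blind forecast of 2.29 Å for C8-C5 in the transition state proved 0.04 Å too short.

Has the alkene bond responded at that geometry? The three structures show C7-C8 of length 1.32 Å at the path's reactant end, then C7-C8 at 1.34 Å at the transition state, then C7-C8 at 1.48 Å at the end of the path.

How high is the climb? Before any energy, note that numbers mean gas-phase free energy (298 K, 1 atm, Grimme's treatment of low modes), counted from the path's first minimum. The neural network potential OrbMol v2 produced coordinates and energies. The reactant faces a barrier of 1.9 kcal/mol. The blind forecast of 6.0 kcal/mol for the barrier turned out 4.1 kcal/mol too high. The path began from one initial conformer.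

And where does the step stop? The computation yields a -36.6 kcal/mol reaction energy from start to end of the path. The potential approximates ωB97M-V/def2-TZVPD.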